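`FC(F)(F)[C:1]#[N+:4][O-:3].C[C:8](c1ncco1)=[O:9]`

The ring of atoms in which the bonds change is the ring of five at the saddle point, made up of C1, N4, O3, C8 and O9, in the reaction `FC(F)(F)[C:1]#[N+:4][O-:3].C[C:8](c1ncco1)=[O:9]>>C[C@:8]1(c2ncco2)[O:3][N:4]=[C:1](C(F)(F)F)[O:9]1`. The step drawn here, read from left to right, is a 1,3-dipolar cycloaddition of a nitrile oxide to a carbonyl group. The nitrile oxide offers three of these atoms in a chain, C1, N4 and O3. C1 carries the trifluoromethyl group and a triple bond to N4. N4 bears a formal positive charge, and O3, bonded to N4 alone, bears a formal negative charge. The carbonyl compound is a ketone. Its carbonyl carbon C8 carries a methyl group and an oxazole ring, and O9 is the carbonyl oxygen, doubly bonded to C8 and to nothing else. The oxazole ring holds three carbons, one nitrogen and one oxygen, and it is joined to C8 through the ring carbon that stands between its nitrogen and its oxygen. Each end of the nitrile oxide pairs with one end of the carbonyl group: the carbon C1 with the oxygen O9, and the oxygen O3 with the carbon C8. Two bonds form, C1-O9 and O3-C8. The C1-N4 triple bond drops to a double bond, and the O9-C8 double bond drops to a single bond. The product holds a new ring that runs from C8 through O3, N4, C1 and O9 back to C8, and it bears no formal charges. C8 is now a stereocentre, drawn with one configuration, bearing O3, O9, the methyl group and the oxazole ring, while C1 bears O9, the trifluoromethyl group and a double bond to N4. Counted from the separated molecules; in this class two molecules meet at the saddle point; all at B3LYP-D3(BJ)/def2-SVP in the gas phase, the geometries and harmonic frequencies too. Vibrations keep half a quantum each even at absolute zero: the zero-point energy; its change on the way to the saddle point goes into the barrier. A correction of +0.4 kcal/mol leads from 10.9 kcal/mol in electronic energy to 11.3 kcal/mol with zero-point energy. 47 reactions of the class are counted: their median correction is +1.0 kcal/mol, and four of five run from +0.7 kcal/mol to +1.7 kcal/mol. What to try on a further reaction of the class: add 1.0 kcal/mol, allow a margin of 0.7 kcal/mol; at least four cases in five stayed inside that. This reaction's own sum, 11.9 kcal/mol, misses the computed 11.3 kcal/mol by 0.6 kcal/mol: inside the margin.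

How often such an estimate holds was counted on some computed cases of the class; for further cases it may hold less often.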